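`CC(C)/[CH:7]=[S+:3]/[O-:8].CN(C)C(=O)[CH:5]=[CH2:2]>>CC(C)[C@@H:7]1[S:3][O:8][CH2:2][C@H:5]1C(=O)N(C)C`

`CC(C)/[CH:7]=[S+:3]/[O-:8].C1CC1[CH:5]=[CH2:2]>>CC(C)[C@@H:7]1[S:3][O:8][CH2:2][C@H:5]1C1CC1`

The pair shown is made of two reactions of a single class: from left to right as drawn, a 1,3-dipolar cycloaddition of a sulfine (a thiocarbonyl oxide) to an alkene each time.

One group separates the two drawings: on C5 of the alkene, the dimethylcarbamoyl member bears a dimethylcarbamoyl group, joined through its carbonyl carbon, and the cyclopropyl member bears a cyclopropyl group, joined through a ring carbon. On the left-hand side of each reaction stand two molecules. One is the sulfine, with an isopropyl group on C7, a double bond C7-S3, and O8 on S3; the formal charges are plus on S3 and minus on O8. The other is the alkene, with its double bond C5-C2 and C2 as a methylene end. The right-hand side of each reaction is one neutral molecule, a saturated ring of five atoms running C7, S3, O8, C2, C5. In both members C7-C5 and O8-C2 are new bonds, present on the right-hand side and absent on the left. C7-S3 drops to a single bond, and C5-C2 drops to a single bond. The changed group is bonded directly to C5 on each side: an alkene carbon on the left-hand side, and on the right-hand side a ring carbon that carries the new bond C7-C5.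

Right-hand side less left-hand side, taken between the separate, relaxed molecules of the two sides: that is either member's reaction energy; a difference of 1.0 kcal/mol or less is too close to call; above that, the lower reaction energy is the more negative or less positive one; what is compared throughout is the electronic reaction energy at B3LYP-D3(BJ)/def2-SVP; the four numbers rest on the structures optimised in the gas phase. In the gas phase the reaction energy of the dimethylcarbamoyl member is -45.3 kcal/mol and that of the cyclopropyl member -43.5 kcal/mol; the difference comes to 1.8 kcal/mol, and the lower value belongs to the dimethylcarbamoyl member. The dimethylcarbamoyl member has a reaction energy of -41.7 kcal/mol in a conductor-like polarizable continuum model of acetonitrile, the cyclopropyl member one of -40.1 kcal/mol, so that the dimethylcarbamoyl member lies 1.6 kcal/mol lower. Run the cyclopropyl member's reaction forwards and the dimethylcarbamoyl member's backwards, on paper: the energy of that exchange is the cyclopropyl member's reaction energy less the dimethylcarbamoyl member's. Between the gas phase and the conductor-like model of acetonitrile the shifts in reaction energy are +3.6 kcal/mol for the dimethylcarbamoyl member, +3.4 kcal/mol for the cyclopropyl member; with its sign, the difference is +1.8 kcal/mol before and +1.6 kcal/mol after the change, 0.2 kcal/mol apart. For this class the count runs over 480 pairs, which draw on 376 reactions: a reaction energy shifts by 3.4 kcal/mol in the median, a difference by 0.6 kcal/mol (sizes only); eight in ten differences change by 1.1 kcal/mol at most; of 374 pairs with a lower member in the gas phase, that member is still the lower in the conductor-like model of acetonitrile in 338, the other one in none, and the call is too close in 36; this pair was itself counted. Given a further pair from this class, no correction is applied: the difference in the gas phase is taken over in the conductor-like model of acetonitrile, and eight times out of ten that misses by 1.1 kcal/mol or less; of the 374 ranked pairs the ranking survives in 338; one reaction energy alone shifts by 3.4 kcal/mol in the median, at least double the 0.6 kcal/mol of a difference; the counts compare one setting with the other and give no verdict on the continuum model. This pair's own difference changes by 0.2 kcal/mol between the two settings, within the rule's 1.1 kcal/mol; and the dimethylcarbamoyl member keeps the lower reaction energy from the gas phase to the conductor-like model of acetonitrile.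

How often such an estimate holds was counted on some computed cases of the class; for further cases it may hold less often.

Oxidised sulfur needs a larger basis than def2-SVP. The gas-phase reaction energies are better taken from ωB97M-V/def2-TZVP, which on the same geometries gives -36.6 kcal/mol for the dimethylcarbamoyl member and -35.2 kcal/mol for the cyclopropyl member.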